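I start with what sits on the reacting atoms. The first molecule is `CC(=O)/[CH:6]=[N+:3](\C)[CH2-:7]`. C6 carries an acetyl group and one hydrogen. C7 is a bare methylene with the formal negative charge. N3 stands between them, with a methyl group and the formal positive charge. The second molecule is `COB(OC)[C:8]#[CH:9]`. C8 carries boron, and boron carries two methoxy groups. C9 carries one hydrogen. C8-C9 is drawn as a triple bond.

Each end of the first molecule can meet either end of the second. I count two ways to pair them.

One way: `CC(=O)/[CH:6]=[N+:3](\C)[CH2-:7].COB(OC)[C:8]#[CH:9]>>COB(OC)[C:8]1=[CH:9][C@@H:6](C(C)=O)[N:3](C)[CH2:7]1`. C6-C9 forms and C7-C8 forms. This is the substituted carbon at unsubstituted carbon path. The boron-bearing carbon lands on the methylene.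

The other way: `C/[N+:3]([CH2-:7])=[CH:6]\[C:2](C)=O.COB(OC)[C:8]#[CH:9]>>COB(OC)[C:8]1=[CH:9][CH2:7][N:3](C)[C@@H:6]1[C:2](C)=O`. C6-C8 forms and C7-C9 forms. This is the substituted carbon at substituted carbon path. The boron-bearing carbon lands on the acetyl-bearing carbon.

Each product is drawn with a five-membered ring.

What would one expect from the structures alone? The forecaster reasoned that C7 would hold the largest coefficient of the filled frontier orbital. It reasoned that the acetyl group would make C6 the less nucleophilic end. The forecaster thought that boron would conjugate with the triple bond much as a carbonyl would. It expected that the empty frontier orbital would be concentrated on C9. The forecaster reasoned that C7 would seek C9 and that C6 would take C8. The forecaster thought that the acetyl oxygen could donate into the empty orbital on boron in that pairing. The forecaster expected that the substituted carbon at substituted carbon path would have the lower barrier. The forecaster guessed a size for the gap between the two.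

Before any energy, the convention: energies are given in electronic energy at ωB97M-V/def2-TZVP//B3LYP-D3(BJ)/def2-SVP in the gas phase and a barrier is counted from the separated molecules, unless something else is named.

The blind forecast that the substituted carbon at substituted carbon path would have the lower barrier holds: the barrier in electronic energy above the separated molecules at ωB97M-V/def2-TZVP//B3LYP-D3(BJ)/def2-SVP in the gas phase on the substituted carbon at unsubstituted carbon path, 0.1 kcal/mol, is higher than that on the substituted carbon at substituted carbon path, -2.1 kcal/mol.

The blind forecast of 3.0 kcal/mol for the gap by which the substituted carbon at substituted carbon path would lie below the other, both barriers taken in electronic energy above the separated molecules at ωB97M-V/def2-TZVP//B3LYP-D3(BJ)/def2-SVP in the gas phase, came out 0.8 kcal/mol too large, which counts as a hit.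

I set the two barriers side by side. The barrier in electronic energy above the separated molecules at ωB97M-V/def2-TZVP//B3LYP-D3(BJ)/def2-SVP in the gas phase of the substituted carbon at substituted carbon path lies 2.2 kcal/mol below that of the substituted carbon at unsubstituted carbon path. I write down the verdict on the pair: the substituted carbon at substituted carbon path is favoured over the substituted carbon at unsubstituted carbon path, of the paths computed.

Now I walk to the two transition states. In both, the acetyl carbonyl group is s-cis to the reacting C6-N3 bond. To speak of progress I need one definition: by bond order is meant the Wiberg bond order in the IAO basis, by charge the IAO charge, at B3LYP-D3(BJ)/def2-SVP. The transition state is early in both paths.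

I take the forming bonds path by path. On average the two forming bonds stand at 26% of their change in bond order at the transition state of the substituted carbon at unsubstituted carbon path. On average the two forming bonds stand at 21% of their change in bond order at the transition state of the substituted carbon at substituted carbon path.

How evenly do the two forming bonds move in each path? The synchronicity at the transition state of the substituted carbon at substituted carbon path, 0.61, is smaller than that at the transition state of the substituted carbon at unsubstituted carbon path, 0.82.

Now the charges on the reacting carbons. I begin at the methylene: the charge on C7 at the transition state of the substituted carbon at unsubstituted carbon path, -0.19 e, and that at the transition state of the substituted carbon at substituted carbon path, -0.20 e, are about the same. Then I go to the boron-bearing carbon, which appears as C8 with a charge of -0.19 e at the transition state of the substituted carbon at unsubstituted carbon path. The other pairing gives C8 with a charge of -0.16 e at the transition state of the substituted carbon at substituted carbon path. The acetyl-bearing carbon appears as C6 with a charge of -0.16 e at the transition state of the substituted carbon at unsubstituted carbon path. Its counterpart is C6 with a charge of -0.18 e at the transition state of the substituted carbon at substituted carbon path.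

I turn to the products. The reaction energy in electronic energy between the separate, relaxed molecules of the two sides at ωB97M-V/def2-TZVP//B3LYP-D3(BJ)/def2-SVP in the gas phase on the substituted carbon at unsubstituted carbon path, -69.9 kcal/mol, and that on the substituted carbon at substituted carbon path, -69.8 kcal/mol, are about the same.

I close on the barriers once more: the barrier in electronic energy above the separated molecules at B3LYP-D3(BJ)/def2-SVP in the gas phase on the substituted carbon at substituted carbon path, -7.4 kcal/mol, is lower than that on the substituted carbon at unsubstituted carbon path, -2.8 kcal/mol.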